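Question: for the attack of `[N-:6]=[N+:5]=[N-:4]` on `N#Cc1c(F)c(F)c(F)c(F)[c:1]1[F:7]`, how high is the barrier, how long are the two changing bonds at the saddle point, and where along the way does the transition state lie?

The forecaster thought at once of a substitution at a ring carbon, with the terminal nitrogen N6 coming in at C1 and F7 leaving from the same carbon. The forecaster pictured a transition state in which C1 would be turning pyramidal and negative charge would spill onto the ring and onto the cyano group. The forecaster reasoned that the cyano group on the neighbouring carbon could take up charge by conjugation, and that the four other fluorines should steady the charge growing on the ring carbons. The forecaster judged fluoride a good leaving group here because the polarised carbon-fluorine bond should draw the nucleophile to C1. The forecaster argued that the anion would stay reactive in a polar aprotic medium, since it should not be heavily solvated there. Attack next to the cyano group was expected to cost something compared with attack at the far side of the ring, yet the forecaster expected a barrier of the kind that lets a reaction go near room temperature. On the geometry, the forecaster reasoned that the approach of the nucleophile should shape the saddle point. The bond to fluorine should then be stretched only a little beyond its usual length, while the new bond to nitrogen should still be long, and the forecaster concluded that the transition state would come early.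

Now the calculation, beginning with the names: partner A is `[N-:6]=[N+:5]=[N-:4]`, which bears N4, N5 and N6, and partner B is `N#Cc1c(F)c(F)c(F)c(F)[c:1]1[F:7]`, which bears C1 and F7. As drawn, N6-C1 forms and C1-F7 breaks. The optimised saddle point has an N6-C1 distance of 1.83 Å at the transition state. The forecast of 1.95 Å for N6-C1 is 0.12 Å longer than the calculated value and counts as a hit. For the bond to the leaving group, the same structure shows a C1-F7 distance of 1.39 Å, set against a C1-F7 distance of 1.33 Å at the reactant end of the path. On this second length, the blind forecast of 1.50 Å for C1-F7 at the transition state is 0.11 Å longer than the calculated value and counts as a hit.

The next matter is how far each bond has changed, and a convention is needed for that: by bond order is meant the Wiberg bond order in the IAO basis, by charge the IAO charge, at B3LYP-D3(BJ)/ma-def2-SVP (no p functions on hydrogen). In these terms N6-C1 has covered 45% of the way to its product bond order at the transition state, and C1-F7 has covered 12% of the way to its product bond order. The calculation also finds that on average the two forming and breaking bonds stand at 28% of their change in bond order. As to the place of the saddle point on the way, the blind forecast that the transition state would be early holds: the transition state is early. Concerning the course of the path, the path runs in two stages through a single transition state, with no minimum between them.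

The energies remain, and they too need their convention: the level is M06-2X/def2-TZVP//B3LYP-D3(BJ)/ma-def2-SVP (no p functions on hydrogen) in a conductor-like polarizable continuum model of dimethyl sulfoxide and the energies are given in free energy (low modes after Grimme, 1 M), unless something else is named; a barrier is counted from the separated molecules; the geometries were optimised in that medium too. The split of the electronic barrier comes before the free energy: the 1.3 kcal/mol of electronic energy to distort partner A, the 20.4 kcal/mol of electronic energy to distort partner B and the electronic interaction energy of -9.8 kcal/mol between them add up to the barrier of 11.9 kcal/mol in electronic energy above the separated molecules at B3LYP-D3(BJ)/ma-def2-SVP (no p functions on hydrogen) in a conductor-like polarizable continuum model of dimethyl sulfoxide. The climb itself comes out as a 20.4 kcal/mol barrier in free energy (low modes after Grimme, 1 M) above the separated molecules at M06-2X/def2-TZVP//B3LYP-D3(BJ)/ma-def2-SVP (no p functions on hydrogen) in a conductor-like polarizable continuum model of dimethyl sulfoxide. The blind forecast of 20.0 kcal/mol for the barrier in free energy (low modes after Grimme, 1 M) above the separated molecules at M06-2X/def2-TZVP//B3LYP-D3(BJ)/ma-def2-SVP (no p functions on hydrogen) in a conductor-like polarizable continuum model of dimethyl sulfoxide lies 0.4 kcal/mol under the calculated value and counts as a hit.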